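Let us put the step on the board and read it slowly: `CC[N-:6]/[N+:8](C)=[N:5]/C.O=[N+]([O-])[CH:3]=[CH2:4]>>CC[N:6]1[N:8](C)[N:5](C)[CH2:4][C@@H:3]1[N+](=O)[O-]`. On the left, N6 carries an ethyl group and the formal negative charge, N8 in the middle carries a methyl group and the formal positive charge, and N5 at the other end carries a methyl group. On the alkene, C3 bears the nitro group, and C4 is a methylene end. As drawn, from left to right, this step is a 1,3-dipolar cycloaddition of an azimine to an alkene. N5-C4 forms and N6-C3 forms, so a ring of five atoms closes in the product. In the same step C4-C3 drops to a single bond, and N5-N8 drops to a single bond.

The saddle point we are looking at is exo, and there the reacting atoms form a ring of five atoms. It and the minima on both sides are optimised at B3LYP-D3(BJ)/def2-SVP, and every other level we take up is a single point on that one set of structures. Two questions stand open for us. How high is the saddle point, and what is the energy of the whole step? And how far do those numbers differ from level to level?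

Here the level is B3LYP-D3(BJ)/def2-SVP in the gas phase, energies are told in electronic energy and a barrier is measured from the separated molecules, save where something else is named. For the climb to the saddle point, the calculation finds a barrier of 4.5 kcal/mol at B3LYP-D3(BJ)/def2-SVP in the gas phase, in electronic energy, above the separated molecules. For the whole step we have a reaction energy of -38.0 kcal/mol at B3LYP-D3(BJ)/def2-SVP in the gas phase, in electronic energy, between the separate, relaxed molecules of the two sides.

Now we strike out the dispersion term and keep the basis set, which puts B3LYP/def2-SVP on the board. The single point at the saddle yields a barrier of 13.4 kcal/mol at B3LYP/def2-SVP//B3LYP-D3(BJ)/def2-SVP in the gas phase, in electronic energy, above the separated molecules. The single points on the minima yield a reaction energy of -29.2 kcal/mol at B3LYP/def2-SVP//B3LYP-D3(BJ)/def2-SVP in the gas phase, in electronic energy, between the separate, relaxed molecules of the two sides. At B3LYP-D3(BJ)/def2-SVP, in electronic energy, the D3(BJ) dispersion term lowers the barrier, counted from the separated molecules, by 8.9 kcal/mol.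

Next we change functional and basis set at once and write up ωB97X-D/def2-TZVP. Here the saddle point stands at a barrier of 11.6 kcal/mol at ωB97X-D/def2-TZVP//B3LYP-D3(BJ)/def2-SVP in the gas phase, in electronic energy, above the separated molecules. For the whole step the computed value is a reaction energy of -37.8 kcal/mol at ωB97X-D/def2-TZVP//B3LYP-D3(BJ)/def2-SVP in the gas phase, in electronic energy, between the separate, relaxed molecules of the two sides. In electronic energy in the gas phase, the change from B3LYP-D3(BJ)/def2-SVP to ωB97X-D/def2-TZVP//B3LYP-D3(BJ)/def2-SVP raises the barrier, counted from the separated molecules, by 7.1 kcal/mol.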